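Read as drawn, the substrate is a five-membered cyclic sulfone with one methoxy group on the ring. The two drawings, `CO[C@H:1]1[CH:8]=[CH:4][CH2:2][S:6]1(=O)=O` and `CO[C@@H:1]1[CH:8]=[CH:4][CH2:2][S:6]1(=O)=O`, differ in the configuration at C1 and are mirror images. The hand drawn is arbitrary: either enantiomer can take either of the paths described below. C1 bears the methoxy group and one hydrogen, and it is bonded to S6 and to C8. C8 and C4 share the ring double bond. C2 is a methylene carbon that links C4 to S6. The sulfur therefore has two carbon neighbours, one carrying the methoxy group and one carrying hydrogens alone, and it bears two oxygens of its own.

The bonds to be changed are the same on both paths. C1-S6 breaks and C2-S6 breaks. C1-C8 rises to a double bond, C4-C2 rises to a double bond and C8-C4 drops to a single bond. Written out for one of the two, the reaction is `CO[C@H:1]1[CH:8]=[CH:4][CH2:2][S:6]1(=O)=O>>CO/[CH:1]=[CH:8]/[CH:4]=[CH2:2].O=[S:6]=O`. The fork lies in the geometry of the diene: one path ends in the E-alkene `C=C/C=C/OC`, the other in the Z-alkene `C=C/C=C\OC`, and both release sulfur dioxide, `O=S=O`.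

From the structures one would expect C1 and C2 to swing outward as the sulfur leaves. The forecaster reasoned that the two paths would differ in which way C1 turns. It reasoned that a methoxy group turning outward would give the E-alkene, and that one turning inward would give the Z-alkene. The forecaster reasoned that mirror-image reactants would have identical energy, and that the comparison would rest on the transition states alone. The forecaster pictured an inward methoxy group pressing on the inward-turning hydrogen of C2. An outward methoxy group would lie in open space. The forecaster argued that a lone-pair donor should also turn outward, and that its oxygen lone pairs would then avoid repulsion with the electrons of the breaking bonds. The forecaster expected that the E-alkene path would have the lower barrier. It reasoned that the sulfur bridge should hold the termini apart, and that this would limit the gap.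

The level is ωB97M-V/def2-TZVP//B3LYP-D3(BJ)/def2-SVP in the gas phase and the energies are given in electronic energy, unless something else is named; a barrier is counted from the reactant at its lowest located minimum. On the order of the two barriers, the blind forecast that the E-alkene path would have the lower barrier holds: the barrier in electronic energy above the reactant at its lowest located minimum at ωB97M-V/def2-TZVP//B3LYP-D3(BJ)/def2-SVP in the gas phase on the E-alkene path, 26.0 kcal/mol, is lower than that on the Z-alkene path, 28.2 kcal/mol. The blind forecast of 3.0 kcal/mol for the gap by which the E-alkene path would lie below the other, both barriers taken in electronic energy above the reactant at its lowest located minimum at ωB97M-V/def2-TZVP//B3LYP-D3(BJ)/def2-SVP in the gas phase, came out 0.8 kcal/mol too large, which counts as a hit.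

In the direct comparison of the two paths, the barrier in electronic energy above the reactant at its lowest located minimum at ωB97M-V/def2-TZVP//B3LYP-D3(BJ)/def2-SVP in the gas phase of the Z-alkene path lies 2.2 kcal/mol above that of the E-alkene path. The E-alkene path is favoured over the Z-alkene path, of the paths computed.

What, then, can be said about the two saddle points themselves? The bond orders are of Wiberg's kind, in the IAO basis and the charges are IAO charges, at B3LYP-D3(BJ)/def2-SVP. Where along its path does each one stand? The transition state is central in both paths. Turning to the breaking bonds and the atoms they join, the two paths are about the same in the share of its change in bond order that C1-S6 has made, the share of its change in bond order that C2-S6 has made, the charge on C1, the charge on C2 and the charge on S6, all at the transition state. For the two carbon-sulfur bonds of one path taken singly, at the E-alkene transition state, C1-S6 is further along than C2-S6.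

On the product side stand the diene and sulfur dioxide as separate molecules, and here the reaction energy in electronic energy between the separate, relaxed molecules of the two sides at ωB97M-V/def2-TZVP//B3LYP-D3(BJ)/def2-SVP in the gas phase on the Z-alkene path, 12.4 kcal/mol, is higher than that on the E-alkene path, 10.5 kcal/mol. The barriers can also be read at the level used for the geometries, where the barrier in electronic energy above the reactant at its lowest located minimum at B3LYP-D3(BJ)/def2-SVP in the gas phase on the Z-alkene path, 14.2 kcal/mol, is higher than that on the E-alkene path, 12.6 kcal/mol.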